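`c1ccc(Oc2ccc[n:4][c:5]2[N:7]=[N+:3]=[N-:1])cc1>>c1ccc(Oc2ccc[n:4]3[n:1][n:3][n:7][c:5]23)cc1`

`C[Si](C)(C)Cc1ccc[n:4][c:5]1[N:7]=[N+:3]=[N-:1]>>C[Si](C)(C)Cc1ccc[n:4]2[c:5]1[n:7][n:3][n:1]2`

The two reactions shown share their class: either one, taken from left to right as drawn, is an azide-tetrazole ring closure.

Both the phenoxy member and the (trimethylsilyl)methyl member are built on one core: a six-membered ring with the ring nitrogen N4 and, bonded to it, the ring carbon C5, which carries an open chain of three nitrogens, attached through N7, with N3 in the middle and N1 at its end. On the left-hand side of each reaction stands this one open-chain molecule, with a formal positive charge on N3 and a formal negative charge on N1. On the right-hand side stands one molecule of the same atoms, with two fused rings and no formal charges. A five-membered ring of four nitrogens and one carbon shares an edge with the six-membered ring. The new bond is N4-N1: it links the end of the chain to the ring nitrogen, so the five-membered ring closes. No bond is gone in either reaction as drawn. C5-N7, a single bond on the left, gains double-bond character on the right. The one group that is changed stands on the ring carbon bonded to C5: a phenoxy group, attached through its oxygen, in the phenoxy member, and a (trimethylsilyl)methyl group, attached through its methylene carbon, in the (trimethylsilyl)methyl member. On both sides of each reaction the group keeps this place, next to C5 and on none of the atoms N4, N1, C5 and N7.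

Structures are not part of the comparison: reactants and products are those optimised at B3LYP-D3(BJ)/def2-SVP for both levels; two reaction energies within 1.0 kcal/mol of each other are too close to call; otherwise the more negative one is named as the lower; neither the kind of energy nor the medium changes: each number is an electronic reaction energy in the gas phase; right-hand side less left-hand side, taken between the reactant and the product, each at its lowest located minimum: that is either member's reaction energy.

For the reaction energy at B3LYP/def2-SVP the calculation returns 1.9 kcal/mol for the phenoxy member and -0.5 kcal/mol for the (trimethylsilyl)methyl member; the (trimethylsilyl)methyl member's reaction energy is the lower of the two, by 2.4 kcal/mol.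

At B3LYP-D3(BJ)/def2-SVP, 1.4 kcal/mol is computed as the reaction energy of the phenoxy member, -0.9 kcal/mol as that of the (trimethylsilyl)methyl member, so that the (trimethylsilyl)methyl member lies 2.3 kcal/mol lower.

Subtracting the phenoxy member's reaction energy from the (trimethylsilyl)methyl member's gives the energy of a formal exchange: the (trimethylsilyl)methyl member's reaction forwards, the phenoxy member's backwards.

The phenoxy member's reaction energy shifts by -0.5 kcal/mol between B3LYP/def2-SVP and B3LYP-D3(BJ)/def2-SVP; the (trimethylsilyl)methyl member's shifts by -0.4 kcal/mol; the difference reads -2.4 kcal/mol at B3LYP/def2-SVP and -2.3 kcal/mol at B3LYP-D3(BJ)/def2-SVP and so changes by 0.1 kcal/mol.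

In this class, where 447 pairs of 391 reactions are counted, one reaction energy shifts by 0.7 kcal/mol and a pair's difference by 0.1 kcal/mol (median sizes); in eight pairs out of ten the difference changes by 0.1 kcal/mol at most; a lower member is named at B3LYP/def2-SVP in 166 pairs; at B3LYP-D3(BJ)/def2-SVP that member stays lower in 159, gives way in none, and the call is too close in 7; this pair is one of the pairs counted for the class.

In the case of one more pair from this class, no correction is applied: the difference at B3LYP/def2-SVP is taken over at B3LYP-D3(BJ)/def2-SVP, and eight times out of ten that misses by 0.1 kcal/mol or less; the ranking is kept in 159 of 166 ranked pairs; one reaction energy alone shifts by 0.7 kcal/mol in the median, at least double the 0.1 kcal/mol of a difference; the accuracy of either level is not what these counts test.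

The rule, applied to this pair, misses by 0.1 kcal/mol, within the 0.1 kcal/mol allowed; at B3LYP/def2-SVP as at B3LYP-D3(BJ)/def2-SVP, the lower reaction energy belongs to the (trimethylsilyl)methyl member.

How often such an estimate holds was counted on some computed cases of the class; for further cases it may hold less often.

On the same geometries the more reliable ωB97M-V/def2-TZVP gives reaction energies of -4.2 kcal/mol for the phenoxy member and -6.6 kcal/mol for the (trimethylsilyl)methyl member. In electronic energy the step for the phenoxy member is therefore downhill, not uphill.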